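`COC(=O)[C:3]1=[C:7](c2cccnc2)[C@@H:8]2O[C@H:2]1[CH:5]=[CH:1]2`

A methyl ester sits on C3 and a pyridine ring on C7 in the reactant of `COC(=O)[C:3]1=[C:7](c2cccnc2)[C@@H:8]2O[C@H:2]1[CH:5]=[CH:1]2>>COC(=O)[c:3]1[c:7](-c2cccnc2)[cH:8]o[cH:2]1.[CH:1]#[CH:5]`. The pyridine ring is joined through a carbon that has one further carbon between it and the ring nitrogen. C3 and C7 share a double bond that carries no hydrogen at either end. The step drawn here, read from left to right, is a retro-Diels-Alder loss of an alkyne from a 7-oxanorbornadiene to a furan.

How are the reacting atoms linked in the reactant? Six carbons make up a six-membered ring, in the order C2, C3, C7, C8, C1, C5. The oxygen bridges C2 and C8, the two bridgehead carbons, and each of these bears one hydrogen. C1 and C5 share the second double bond of the ring, and each bears one hydrogen and no other group.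

Which bonds break? There are two: C8-C1 breaks at one bridgehead, and C2-C5 breaks at the other. These are the only two links between the pair C1 and C5 and the rest of the molecule. The bonds from the oxygen to C2 and C8 remain, as do the bonds to the ester and to the pyridine ring.

Which bonds change their order? C8-C7 rises to a double bond, and C3-C2 rises to a double bond as well. C7-C3 drops to a single bond. C5-C1 rises to a triple bond.

What is new in the products? The new molecule is the furan, whose ring holds the oxygen, C2, C3, C7 and C8, with the ester on C3, the pyridine ring on C7 and one hydrogen on each of C2 and C8. The other product is acetylene, made of C1 and C5.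

Electronic energies in the gas phase, barriers from the reactant at its lowest located minimum; both levels on geometries from B3LYP-D3(BJ)/def2-SVP. From B3LYP-D3(BJ)/def2-SVP to ωB97M-V/def2-TZVP this step's barrier goes from 40.3 kcal/mol to 42.8 kcal/mol: by +2.5 kcal/mol. The class's own record, 153 steps computed alike: a median move of +5.4 kcal/mol, eight of ten from +3.9 kcal/mol to +7.1 kcal/mol: this step lies under the lower end of that span. The barrier at B3LYP-D3(BJ)/def2-SVP with the class's median added came within 1.7 kcal/mol of the barrier at ωB97M-V/def2-TZVP in eight of ten or more of these steps: allow for as much on a next step of the class. On this step itself 40.3 kcal/mol with the median added gives 45.7 kcal/mol, 2.9 kcal/mol from the 42.8 kcal/mol at ωB97M-V/def2-TZVP: outside that allowance.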